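Two bonds have to be made in `Fc1ccccc1[C:1]#[N+:4][S-:9].C1CC1[C:7]#[CH:2]>>Fc1ccccc1-[c:1]1[n:4][s:9][cH:2][c:7]1C1CC1`: C1-C7 and S9-C2. None has to be broken outright. C1-N4 and C7-C2 remain links between the same atoms, each drawn as a triple bond on the left and as a bond of the ring on the right.

Consider the partners in turn. `Fc1ccccc1[C:1]#[N+:4][S-:9]` is a nitrile sulfide, a chain of three atoms in which C1 is tied to N4 by a triple bond and N4 to S9 by a single bond. N4 bears a formal positive charge and S9 a formal negative one. C1 carries a benzene ring with fluorine on the carbon next to the point of attachment. The two ends of the chain, C1 and S9, are the atoms that take up the new bonds.

The other partner, `[CH:2]#[C:7]C1CC1`, is a terminal alkyne: C7 carries a cyclopropyl group and C2 carries the one hydrogen. The alkyne has two different ends, so the labels carry real information: C7 goes to C1, and C2 goes to S9.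

Read on the product `Fc1ccccc1-[c:1]1[n:4][s:9][cH:2][c:7]1C1CC1`, this places the fluorinated ring and the cyclopropyl group on neighbouring ring carbons, C1 and C7, and puts C2, still bearing its hydrogen, next to sulfur. The product holds a five-membered ring with nitrogen and sulfur side by side. Its drawing bears no formal charges. The cyclopropyl group and the fluorinated ring pass through the reaction unchanged as drawn.

The drawings fix the atoms and the connections, and they leave one question open: how high the barrier of this step stands.

No structure was relaxed in a solvent: each number there rests on single points at the gas-phase geometries and is set against the gas phase; energies are electronic, at B3LYP-D3(BJ)/def2-SVP, the barrier counted from the complex of the two partners; 0.5 kcal/mol or less counts as about the same.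

The saddle point in question is the one at which C1-C7 and S9-C2 form.

For this step the calculation gives a barrier of 15.2 kcal/mol in the gas phase.

The conductor-like model raises the barrier by 1.3 kcal/mol in acetonitrile and raises it by 0.6 kcal/mol in toluene.

SMD raises the barrier by 1.5 kcal/mol in acetonitrile and raises it by 1.1 kcal/mol in toluene.

For each solvent the two continuum models, the conductor-like one and SMD, give barriers within 0.5 kcal/mol of each other.

The charges are IAO charges.

The labelled atoms are, as drawn, C1, N4 and S9 of the three-atom chain and C7 and C2 of the alkyne; C1-C7 and S9-C2 form at them, and the triple bonds C1-N4 and C7-C2 become bonds of the ring.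

At the transition state the labelled atoms bear about as much charge, signs aside, as at the reactant end of the path.

Of every 100 steps computed alike whose labelled atoms bear about as much charge, signs aside, at the transition state, acetonitrile in the conductor-like model lowers the barrier in 46, leaves it about the same in 36 and raises it in 18: this step is one of the 18 with the higher barrier; in SMD acetonitrile raises this step's barrier.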